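Which bonds have to be made and broken in `C/[N:5]=[CH:4]/[O:1][C:6](=O)c1ccccc1Cl>>C[N:5]([CH:4]=[O:1])[C:6](=O)c1ccccc1Cl`?

As drawn, from left to right, this step is a Mumm rearrangement.

N5-C6 has to be made and O1-C6 has to be broken. Both bonds belong to C6, the carbonyl carbon of an ortho-chlorobenzoyl group, and its aromatic ring carries the chlorine on the position next to the ring carbon that bears C6. The two sides are isomers, each a single open-chain molecule apart from that ring.

On the reactant side, O1 is the oxygen that bridges C4 and C6, and C4 is joined to N5 by a double bond. C4 bears one hydrogen, and N5 bears a methyl group. C6 has a carbonyl oxygen of its own, a different atom from O1, and N5 has no bond to C6 yet.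

On the product side, the molecule is an imide: N5 is bonded to the methyl group, to C4 and to C6. O1 has lost its link to C6 and is now the carbonyl oxygen of a formyl group at C4. In the drawing, C4-O1 rises to a double bond and C4-N5 drops to a single bond.

A reaction energy here is the product side's energy less the reactant side's, taken between the reactant and the product, each at its lowest located minimum; in this class one molecule becomes another; the level is B3LYP-D3(BJ)/def2-SVP in the gas phase, for geometries and harmonic frequencies too.

For this step the calculation gives a reaction energy of -20.7 kcal/mol in electronic energy and of -20.0 kcal/mol with zero-point energy: its correction is +0.7 kcal/mol.

With the count of molecules unchanged no vibration is won from free motion or lost to it; each vibration holds zero-point energy even at absolute zero, and the correction comes from how stiff the vibrations are on either side.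

Whatever the class, over 14,077 computed steps in which one molecule becomes another, the largest with 26 non-hydrogen atoms, around a median of 0.0 kcal/mol, four in five of the corrections lie from -0.9 kcal/mol to +1.8 kcal/mol; without a class to go by, the estimate is the electronic reaction energy itself, give or take 1.8 kcal/mol.

In this class by itself 147 steps are counted: a median correction of +0.9 kcal/mol, with four in five from +0.4 kcal/mol to +1.1 kcal/mol; the step told here stands inside that range.

On a further step of the class the estimate of the reaction energy with zero-point energy is its electronic reaction energy plus 0.9 kcal/mol, give or take 0.5 kcal/mol (how far that range reaches from its median); it is the correction's spread that the margin measures: how accurate the reaction energy is at this level is another matter.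

Here the rule by the count of molecules leaves -20.7 kcal/mol as it stands, and the calculation gives -20.0 kcal/mol: a gap of 0.7 kcal/mol, inside that rule's margin of 1.8 kcal/mol.

The class's rule on this step: -20.7 kcal/mol plus 0.9 kcal/mol gives -19.8 kcal/mol, 0.2 kcal/mol from the computed -20.0 kcal/mol, inside the class's margin of 0.5 kcal/mol; here the class's rule comes nearer.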